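Two dienes meet the same alkyne, `[CH:1]#[C:3]C#N`. The chloro member starts from `C/[CH:8]=[CH:5]/[CH:2]=[CH:7]/Cl` and the methoxy member from `C/[CH:8]=[CH:5]/[CH:2]=[CH:7]/OC`. Each diene carries a methyl group on one terminus, C8, and the varied group on the other terminus, C7. The alkyne has the cyano group on C3 and a hydrogen on C1. In both members C8-C1 and C7-C3 form, while C5-C2 rises to a double bond, C8-C5 and C2-C7 drop to single bonds and C1-C3 drops from a triple to a double bond, and each product holds a six-membered ring. The one change thus stands directly on an atom that gains a bond.

The forecaster reasoned that the cyano group would activate the alkyne, and that the ease of the addition should depend on the donor strength of the group on C7. It reasoned that the methoxy group should be a strong donor through its oxygen lone pair. The forecaster judged that chlorine would be a weak donor and a sigma-withdrawing group, and that it would leave the diene less nucleophilic. The forecaster argued, mistakenly, that a single cyano group on the alkyne would offset part of the donor effect; an acceptor on the alkyne in fact reinforces the effect of a donor on the diene. The forecaster expected the methoxy member to have the lower barrier, and it guessed a size for the gap as well.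

Energies are given in electronic energy at ωB97M-V/def2-TZVP//B3LYP-D3(BJ)/def2-SVP in the gas phase, unless something else is named, and a barrier is counted from the separated molecules. The blind forecast that the methoxy member would have the lower barrier holds: the barrier in electronic energy above the separated molecules at ωB97M-V/def2-TZVP//B3LYP-D3(BJ)/def2-SVP in the gas phase for the chloro member, 20.3 kcal/mol, is higher than that for the methoxy member, 16.7 kcal/mol. Read from one member to the other, the barrier in electronic energy above the separated molecules at ωB97M-V/def2-TZVP//B3LYP-D3(BJ)/def2-SVP in the gas phase of the chloro member lies 3.6 kcal/mol above that of the methoxy member. Concerning the size of that gap, the blind forecast of 3.0 kcal/mol for the gap by which the methoxy member would lie below the other, both barriers taken in electronic energy above the separated molecules at ωB97M-V/def2-TZVP//B3LYP-D3(BJ)/def2-SVP in the gas phase, came out 0.6 kcal/mol too small, which counts as a hit.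

The transition states come next, each with its ring of six reacting atoms. The varied group stands on C7. The bond to ask about next is C7-C3. C7-C3 at the transition state of the methoxy member, 2.64 Å, is longer than that bond at the transition state of the chloro member, 2.58 Å. The other forming bond is C8-C1, at the methyl-bearing terminus. By bond order is meant the Wiberg bond order in the IAO basis, at B3LYP-D3(BJ)/def2-SVP. The two members are about the same in the C8-C1 distance and the mean share of their change in bond order that the two forming bonds have made, all at the transition state. Each member then has its own pair of forming bonds to compare: C8-C1 is further along than C7-C3 at the transition state of the methoxy member, and at the transition state of the chloro member, C8-C1 is further along than C7-C3.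

How evenly do the two forming bonds change? The synchronicity at the transition state of the chloro member, 0.62, is larger than that at the transition state of the methoxy member, 0.52. As for the place of the saddle point on the path, the transition state is early in both members. Where does the step end? The reaction energy in electronic energy between the separate, relaxed molecules of the two sides at ωB97M-V/def2-TZVP//B3LYP-D3(BJ)/def2-SVP in the gas phase for the chloro member, -64.7 kcal/mol, is lower than that for the methoxy member, -61.5 kcal/mol. A second pair of barriers remains for the reader to set beside the first: the barrier in electronic energy above the separated molecules at B3LYP-D3(BJ)/def2-SVP in the gas phase for the chloro member, 13.1 kcal/mol, is higher than that for the methoxy member, 9.3 kcal/mol.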